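Which bonds must be made and broken, and between which labelled atoms, in `c1ccc([C:9]#[N+:6][CH2-:7])cc1.NC(=O)[CH:5]=[CH2:1]>>NC(=O)[C@H:5]1[C:9](c2ccccc2)=[N:6][CH2:7][CH2:1]1`?

The step drawn here, read from left to right, is a 1,3-dipolar cycloaddition of a nitrile ylide to an alkene.

Two bonds have to be made, C9-C5 and C7-C1, and as drawn none has to be broken outright. C5-C1 drops to a single bond.

One partner is the nitrile ylide, a chain of three heavy atoms: C9, N6 and C7. C9 carries a phenyl ring and a triple bond to N6. N6 has the formal positive charge and a single bond to C7. C7 is a methylene end with the formal negative charge and two hydrogens.

The other partner is acrylamide, an alkene with an amide group on it. C5 is the substituted alkene carbon: it carries one hydrogen and is attached to the carbonyl carbon of the amide group. C1 is the unsubstituted end, a methylene with two hydrogens and a double bond to C5.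

In C9-C5, the phenyl-bearing carbon of the ylide meets the amide-bearing carbon of the alkene. In C7-C1, the two methylene ends meet. The ylide brings its end atoms, C9 and C7, and the alkene brings C5 and C1, so the two new bonds link the ends of one partner to the ends of the other.

The product has one new five-membered ring, with one nitrogen in it. Within that ring, C9 now bears the phenyl ring and a double bond to N6, C5 bears the amide group and one hydrogen and is a stereocentre as drawn, and C7 and C1 are neighbouring methylene groups. The formal charges are gone.

Gas phase, electronic energies, barriers from the complex of the two partners; the geometries come from B3LYP-D3(BJ)/def2-SVP.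

From the separated molecules this step's barrier at M06-2X/def2-TZVP reads 0.0 kcal/mol; they first bind to a complex 7.4 kcal/mol below them, and from that complex the barriers here are counted.

+0.6 kcal/mol: by so much this step's barrier moves from M06-2X/def2-TZVP, 7.4 kcal/mol, to ωB97M-V/def2-TZVP, 8.0 kcal/mol.

The 193 steps of its class computed alike show 0.0 kcal/mol in the median for that change, eight of ten between -0.3 kcal/mol and +0.5 kcal/mol: this step lies over the upper end of that span.

The class's median move, 0.0 kcal/mol, is small: what counts on a next step of this class computed alike is the allowance: the barrier at M06-2X/def2-TZVP with the median added came within 0.5 kcal/mol of the barrier at ωB97M-V/def2-TZVP in eight of ten or more of these steps.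

For this step the sum is 7.4 kcal/mol and the barrier at ωB97M-V/def2-TZVP 8.0 kcal/mol: 0.6 kcal/mol apart, outside the allowance; with nothing added the two barriers lie 0.6 kcal/mol apart; this step is one of the 193 steps counted.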